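`N#CC[C:7]#[N+:8][S-:6].CO[C:1]1=[CH:4]CCC1=O`

Today's case has two bonds to make, C7-C1 and S6-C4, and nothing to break outright. Here is the reaction as drawn: `N#CC[C:7]#[N+:8][S-:6].CO[C:1]1=[CH:4]CCC1=O>>CO[C@@:1]12C(=O)CC[C@@H:4]1[S:6][N:8]=[C:7]2CC#N`. Read the left side with me. One partner is a chain: a cyano group, a methylene carbon, then C7, triply bonded to N8, and N8 carries S6. N8 bears a formal plus charge and S6 a formal minus charge. The other partner is a ring ketone with five ring atoms. Its carbon-carbon double bond runs between C1 and C4. C1 bears a methoxy group and stands next to the carbonyl carbon, and C4 carries one hydrogen.

Now the right side. C7 is joined to C1 and S6 is joined to C4, so a new ring closes. Trace it on your own sketch: start at C1, go to C7, on to N8, to S6, to C4 and back to C1. C1-C4 drops to a single bond. C7-N8, triple on the left, is drawn double on the right. The cyano group and the ketone stay as they are. The product holds two rings of five atoms that share one bond. Keep those labels in front of you.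

The step drawn here, read from left to right, is a 1,3-dipolar cycloaddition of a nitrile sulfide to an alkene.

Now follow the atoms along the path. One convention for all that comes: unless the sentence names something else, read every energy as electronic energy at B3LYP-D3(BJ)/def2-SVP in the gas phase and every barrier as measured from the complex of the two partners. And one more: the bond orders are of Wiberg's kind, in the IAO basis. Put your eye on the two gaps that must close, C7-C1 and S6-C4. The point at 3% of the stretch of the path in which the bonds change has an electronic energy at B3LYP-D3(BJ)/def2-SVP in the gas phase of 8.7 kcal/mol above the complex of the two partners, with 2.65 Å for C7-C1 (bond order 0.03), 2.88 Å for S6-C4 (0.08).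

Where does the transition state lie? The transition state comes at 42% of the stretch of the path in which the bonds change. How high does the path climb there? In the calculation you meet a barrier that comes to 17.7 kcal/mol in electronic energy above the complex of the two partners at B3LYP-D3(BJ)/def2-SVP in the gas phase. Beside it stands a barrier that comes to 19.5 kcal/mol in electronic energy above the complex of the two partners at ωB97M-V/def2-TZVP//B3LYP-D3(BJ)/def2-SVP in the gas phase. Early or late, then? Early or late is judged here by the bond orders: on average the two forming bonds have come 34% of their way at the transition state (early under 40%, late over 60%), which makes it early; the place on the way, in per cent of the stretch, is a second measure. The path has a single stage.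

Now look again at C7-C1 and S6-C4, past the saddle point. The point at 73% of the stretch of the path in which the bonds change has an electronic energy at B3LYP-D3(BJ)/def2-SVP in the gas phase of 3.2 kcal/mol above the complex of the two partners, with 1.77 Å for C7-C1 (bond order 0.73), 2.33 Å for S6-C4 (0.73). The path goes on beyond the point at 73% of that stretch: the energy there is still 26.8 kcal/mol above the minimum at the product end of the path. The calculation gives a reaction energy that comes to -23.6 kcal/mol in electronic energy between the minima at the two ends of the path at B3LYP-D3(BJ)/def2-SVP in the gas phase. For steps of this kind the more reliable ωB97M-V/def2-TZVP puts the reaction energy about 10 kcal/mol lower than B3LYP-D3(BJ)/def2-SVP does, which would make it about -34 kcal/mol for this step.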